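What barrier does the loss of carbon dioxide from `O=[C:9]1[CH2:3][CH:8]=[C:7](c2cccc(F)c2)[CH2:1][O:4]1` face, and what does its transition state look like?

At first sight of the structures the forecaster judged that the six-membered ring would open in a concerted cycloreversion, the reverse of a hetero Diels-Alder addition of carbon dioxide to a diene. The ring runs from the carbonyl carbon C9 through the methylene C3 and the alkene carbons C8 and C7 to the methylene C1, and it closes through the ring oxygen O4. The fluorophenyl ring stands on C7. The two bonds that break are C3-C9 and C1-O4. C3-C8, C7-C1 and O4-C9 rise to double bonds, while C8-C7 drops to a single bond.

The forecaster argued that carbon dioxide would be a very poor dienophile. It expected a barrier close to that of a simple retro-Diels-Alder reaction of a cyclohexene. The forecaster reasoned that this barrier should be trimmed somewhat because the new diene would be conjugated with the fluorophenyl ring and because carbon dioxide would be an exceptionally stable fragment. For the two breaking bonds, asynchrony was to be expected. The forecaster reasoned that C3-C9 should lag because carbon dioxide would form this bond first in the forward direction. It expected that bond to stay somewhat shorter at the transition state. The forecaster thought that C1-O4 would be further advanced because it would be polarized and weaker from the start. It reasoned that the product side should lie roughly level with the lactone in electronic energy. The forecaster concluded that the transition state would be late with both bonds well stretched.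

Barriers are counted from the minimum at the reactant end of the path; unless something else is named they are given in electronic energy, in the gas phase, at ωB97M-V/def2-TZVP//B3LYP-D3(BJ)/def2-SVP. For the overall energy balance, the step comes with a reaction energy of 0.3 kcal/mol in electronic energy between the minima at the two ends of the path at ωB97M-V/def2-TZVP//B3LYP-D3(BJ)/def2-SVP in the gas phase. As for the height of the saddle point, the barrier in electronic energy above the minimum at the reactant end of the path in the gas phase, always with the saddle point and the minima on both sides as optimised at B3LYP-D3(BJ)/def2-SVP, comes to 41.2 kcal/mol at B3LYP-D3(BJ)/def2-SVP, 49.4 kcal/mol at M06-2X/6-31G(d), 43.9 kcal/mol at PBE0-D3(BJ)/def2-TZVP, 48.6 kcal/mol at ωB97X-D/def2-SVP and 46.2 kcal/mol at ωB97M-V/def2-TZVP. The blind forecast of 43.0 kcal/mol for the barrier in electronic energy above the minimum at the reactant end of the path at ωB97M-V/def2-TZVP//B3LYP-D3(BJ)/def2-SVP in the gas phase was 3.2 kcal/mol too low.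

Now the geometry of the carbon-carbon bond that breaks. The path begins with C3-C9 measuring 1.52 Å at the reactant end of the path, and the saddle point shows C3-C9 measuring 1.81 Å at the transition state. The forecast of 2.15 Å for C3-C9 was 0.34 Å too long. The carbon-oxygen bond that breaks has C1-O4 measuring 1.43 Å at the reactant end of the path and C1-O4 measuring 2.15 Å at the transition state. The forecast of 2.25 Å for C1-O4 was 0.10 Å too long, which counts as a hit.

The saddle point has a single imaginary frequency of 595i cm-1. In that motion, of the stretching of the two breaking bonds in the imaginary mode, C3-C9 makes up 65%.

How far have the bonds come at this point? The bond orders are of Wiberg's kind, in the IAO basis and the charges are IAO charges, at B3LYP-D3(BJ)/def2-SVP. The two breaking bonds show a C3-C9 bond order of 0.58 at the transition state and a C1-O4 bond order of 0.30. The double bonds of the diene appear with a C3-C8 bond order of 1.33 and a C7-C1 bond order of 1.45. The carbon dioxide fragment has an O4-C9 bond order of 1.52, and the link inside the diene has a C8-C7 bond order of 1.37. Along the path the bonds change in one stage, and the saddle point has a synchronicity of 0.74 at the transition state. C3-C9 has covered 40% of the way to its product bond order at the transition state, and C1-O4 has covered 68% of the way to its product bond order. The two breaking bonds have made 54% of their change in bond order on average. The blind forecast that the transition state would be late does not hold: the transition state is central.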